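Which bonds have to be made and broken to get from the left side to the right side of `COC(=O)c1ccc(C[CH2:4][C:8](=O)[CH:3]=[N+:9]=[N-:5])cc1>>COC(=O)c1ccc(C[CH2:4][CH:3]=[C:8]=O)cc1.[N:9]#[N:5]`?

C4-C3 has to form, and C4-C8 and C3-N9 have to break. The step drawn here, read from left to right, is a Wolff rearrangement.

Take the left side. It holds one molecule, a diazoketone built on a benzene ring that carries a methyl ester group and, para to it, a chain of four carbons ending in the diazo group. C8 is the ketone carbon of that chain. C4 is the methylene carbon bonded to it, and C3 is the diazo carbon, which bears one hydrogen. The diazo group is drawn with a positive formal charge on N9 and a negative formal charge on N5, and N9-N5 is drawn as a double bond.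

Now the right side, which holds two molecules. One is a ketene, whose chain now ends in C3 and C8. C8-C3, drawn as a single bond on the left, rises to a double bond here. C8 has two double bonds in the ketene, one to C3 and one to its oxygen, and C4 now stands on C3 as a methylene substituent. The other molecule is dinitrogen, made of N9 and N5 joined by a triple bond, with no formal charge on either atom.

Each reaction energy is the difference between the separate, relaxed molecules of the two sides: what the product side has, less what the reactant side has; the class is one in which one molecule becomes two; energies, geometries and harmonic frequencies alike come from B3LYP-D3(BJ)/def2-SVP, gas phase; free energies are for ideal gases at 298.15 K, each species at 1 atm. In electronic energy the reaction energy is -20.7 kcal/mol, in free energy -33.3 kcal/mol: this step's correction comes to -12.6 kcal/mol. By itself the entropy term is -10.7 kcal/mol: each of the two products has translation and rotation of its own, where the one reactant had a single share; the remaining -1.9 kcal/mol of the correction comes from zero-point energy and thermal enthalpy. Class aside, over 8,144 computed steps in which one molecule becomes two, none larger than 24 non-hydrogen atoms, the median correction is -15.1 kcal/mol, four in five from -17.1 kcal/mol to -13.3 kcal/mol; for a similar step of a class not counted here: take 15.1 kcal/mol off its electronic reaction energy; margin 2.0 kcal/mol. The margin is too narrow for some kinds of splitting, though, which take off about 18 kcal/mol. The 110 steps counted for this class have their median correction at -12.7 kcal/mol, and four in five of the corrections lie between -13.3 kcal/mol and -12.1 kcal/mol; this step lies inside that range. Knowing the class sharpens the estimate: take 12.7 kcal/mol off the electronic reaction energy of a further step to reach the one in free energy, margin 0.6 kcal/mol (how far that range reaches from its median); the margins told here describe the correction's spread, not the reaction energy's accuracy. On this step the coarser rule gives -35.8 kcal/mol against -33.3 kcal/mol computed: 2.5 kcal/mol apart, outside the coarser rule's margin of 2.0 kcal/mol. The class's rule on this step: -20.7 kcal/mol less 12.7 kcal/mol gives -33.4 kcal/mol, 0.1 kcal/mol from the computed -33.3 kcal/mol, inside the class's margin of 0.6 kcal/mol; here the class's rule comes nearer. With the geometries unchanged, a better level, ωB97M-V/def2-TZVP, gives this step an electronic reaction energy of -31.8 kcal/mol.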